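How high is the barrier when a manganese hydride meets an aryl ketone? Start with the drawing, which holds the whole step:

`Cc1ccccc1[C:1](CCn1ccnc1)=[O:3].[MnH:8]<-1<-2(<-[C-]#[O+])(<-[P:5](C(C)C)(C(C)C)CC[NH:7]2CC[P:6]1(C(C)C)C(C)C)<-[C-]#[O+]>>Cc1ccccc1[C@H:1](CCn1ccnc1)[O-:3].[Mn+:8]<-1<-2(<-[C-]#[O+])(<-[NH:7](CC[P:6]1(C(C)C)C(C)C)CC[P:5]2(C(C)C)C(C)C)<-[C-]#[O+]`

What happens here is the shift of a hydride from a pincer complex of manganese to a carbonyl group, as far as the ion pair. In the drawing an arrow marks a bond for which the ligand gives both electrons. The neural network potential OrbMol v2 gave both geometries and energies. In the starting complex Mn8 holds two carbon monoxide ligands and an amine pincer with two diisopropylphosphino arms. The metal also holds H8, and the pincer nitrogen N7 carries H7. The partner is a ketone: C1 carries O3, a benzene ring with a methyl group beside the ketone, and a side chain ending in a nitrogen-containing ring. At the start the two drawn molecules form a single complex. As the drawing has it, C1-H8 forms, and Mn8-H8 breaks. H7 stays on N7, and at the end it holds O3 in an ion pair, and its own move was not followed. It is not drawn, but at the end H8 is still held by Mn8 as well.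

The forecaster was given the structures, the type of step, the method and a remark on the start, and no number. The forecaster judged the metal electron rich, with the phosphine arms and the amine pushing back what the carbon monoxide ligands drew away, which made H8 strongly hydridic. It reasoned that the five-coordinate cation could relax around the vacant site, and that H7 could hydrogen-bond to O3 as C1 took H8, giving an outer-sphere, bifunctional geometry with H7 still on nitrogen. It judged that the methyl group kept C1 fairly electrophilic by turning the ring out of conjugation, at the price of some crowding against the isopropyl groups. It treated the side chain as remote and mildly withdrawing, with perhaps some weak contacts to the cationic fragment. It reasoned that charge separation cost energy in the gas phase, while the hydrogen bond and electrostatic attraction held the pair tight, and it expected a modestly uphill step with a low barrier. It concluded that the saddle point came somewhat late, with C1-H8 still well short of a finished bond and Mn8-H8 clearly stretched.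

OrbMol v2 imitates ωB97M-V/def2-TZVPD, and a small network taught at that level on like steps corrected its electronic energies. All three points were calculated as singlets. Numbers mean gas-phase electronic energy, counted from the starting minimum. The calculation found a saddle point 11.9 kcal/mol above the start. Just one starting arrangement and conformer of the partners was followed. The guess for the barrier, 11.0 kcal/mol, was 0.9 kcal/mol too low. The second minimum sits 8.0 kcal/mol above the first, which leaves a return barrier of 3.9 kcal/mol. The guess for the end minus the start, 5.0 kcal/mol, came out 3.0 kcal/mol too low. Zero-point energy is left out of the electronic energies, and a hydrogen moves in this step.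

Look first at the hydrogen in transit. C1-H8 comes to 1.64 Å at the transition state, and the guess for C1-H8 in the transition state, 1.55 Å, lay 0.09 Å too short. Mn8-H8 is 1.75 Å at the saddle point, and on Mn8-H8 in the transition structure the forecaster offered 1.78 Å, which is 0.03 Å too long. Then look at the amine proton and the ketone. O3···H7 is 1.91 Å in the transition state, and N7-H7 is 1.03 Å at the saddle. O3-C1 measures 1.25 Å at the saddle. Last come the pincer atoms on the metal. At the transition state Mn8-N7 comes to 2.13 Å. Mn8-P5 is 2.31 Å in the transition structure, and at the transition state Mn8-P6 comes to 2.29 Å. No bond lengths are given for the start and the end, as too few were checked.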